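Which ring of atoms carries the bond changes in `Cl[C:9]#[N+:5][O-:3].CC/[CH:7]=[CH:8]\C>>CC[C@@H:7]1[O:3][N:5]=[C:9](Cl)[C@@H:8]1C`? At the transition state the reacting atoms form a ring of five atoms: C9, N5 and O3 from the nitrile oxide, C7 and C8 from the alkene.

What does each partner bring to that ring? The nitrile oxide brings an unbranched chain of three atoms. C9 carries the chlorine and is joined to N5 by a triple bond; N5 bears a formal positive charge and O3, at the other end of the chain, a formal negative charge. The alkene brings the two carbons of its double bond. C7 carries the ethyl group and C8 the methyl group, each carbon also has one hydrogen, and the two groups stand on the same side of the double bond as drawn.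

Which ends meet? The ends of the chain are C9 and O3. O3 goes to C7, the carbon with the ethyl group, and C9 goes to C8, the carbon with the methyl group.

Which bonds change? Two new bonds form: C9-C8 and O3-C7. The triple bond C9-N5 drops to a double bond, and the double bond C8-C7 drops to a single bond. O3-N5 is drawn as a single bond on both sides of the arrow.

What stands at the end? The product's ring runs from O3 to N5, on to C9, C8 and C7, and back to O3. N5 and C9 are joined by a double bond, C9 keeps the chlorine, C7 keeps the ethyl group and C8 the methyl group. Both formal charges are gone from the drawing, and C7 and C8 are now stereocentres. Every atom of the two reactants stands in the product, and no hydrogen moves from one atom to another.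

Each number in a solvent rests on single points at the gas-phase geometries, in electronic energy at B3LYP-D3(BJ)/def2-SVP, and is set against the gas phase; the barrier is counted from the complex of the two partners; up to 0.5 kcal/mol counts as about the same.

The calculation gives a barrier of 8.7 kcal/mol in the gas phase.

Acetonitrile raises the barrier by 0.9 kcal/mol in the conductor-like model and raises it by 0.4 kcal/mol in SMD: the second counts as about the same as in the gas phase.

Toluene raises the barrier by 0.5 kcal/mol in the conductor-like model and raises it by 0.3 kcal/mol in SMD: both count as about the same as in the gas phase.

Between the two solvents in the conductor-like model the barrier differs by 0.4 kcal/mol, which counts as about the same.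

By charge is meant the IAO charge.

The labelled atoms are C9, N5 and O3 of the nitrile oxide and C7 and C8 of the alkene; at them C9-C8 and O3-C7 form, C9-N5 drops to a double bond and C8-C7 drops to a single bond.

At the transition state the labelled atoms bear 0.20 e less charge, signs aside, than at the reactant end of the path.

Take the 7,221 steps computed alike whose labelled atoms bear over 0.10 e less charge, signs aside, at the transition state: in every 100 of them acetonitrile in the conductor-like model lowers the barrier in 31, leaves it about the same in 37 and raises it in 32; this step is among the 32 with the higher barrier; in SMD acetonitrile leaves this step's barrier about the same.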